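Start with what the forecaster could see, and what stayed hidden. It had the two drawn structures, the list of bonds that change, the method and the medium. It had no energy, no distance and no bond order from the calculation. You are in the same position for the next few minutes, so look at the structures with me.

The reactant is `[H]/[N:2]=[C:7](/C)[CH:5]=[C:3]=C`. Follow the chain: N2 is doubly bonded to C7, C7 carries a methyl group and is singly bonded to C5, and C5 is doubly bonded to C3. What is special about C3? It holds a second double bond to a terminal methylene end, so it is the middle carbon of an allene. The product is `C=[C:3]1[NH:2][C:7](C)=[CH:5]1`, a ring of four atoms with the methylene end left outside it. To get there, N2-C3 forms. Within the chain, C7-N2 drops to a single bond, C7-C5 rises to a double bond, and C5-C3 drops to a single bond.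

How did the forecaster get from this to numbers? The forecaster pictured a four-electron ring closure helped along by the nitrogen lone pair. It reasoned that the allene carbon would offer an orbital already suited to overlap with nitrogen, so that the twisting needed should be small. The forecaster thought that the lone pair should give the closure some character of a nucleophilic attack. It started from what it assumed to be the usual range for closures of related allene systems, and it expected the lone pair to bring the barrier somewhat under that range. For the new bond, it expected a distance at the transition state somewhat shorter than in an all-carbon closure, since the attack should have a polar share. The forecaster judged the reaction to be close to thermoneutral, and from that it expected a central transition state.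

Now the calculation, beginning with geometry. At the saddle point the reacting atoms form a ring of four atoms, and the optimised structure has N2-C3 measuring 2.07 Å at the transition state. The forecast of 2.00 Å for N2-C3 is 0.07 Å shorter than the calculated value and counts as a hit. For scale, the finished ring shows N2-C3 measuring 1.46 Å at the product end of the path.

How high is the climb? You need a convention for that: barriers are counted from the minimum at the reactant end of the path; unless something else is named they are given in electronic energy, in the gas phase, at ωB97M-V/def2-TZVP//B3LYP-D3(BJ)/def2-SVP. With other functionals on the same geometries, the closure has a barrier in electronic energy above the minimum at the reactant end of the path at B3LYP-D3(BJ)/def2-SVP in the gas phase that comes to 46.6 kcal/mol. Another functional yields a barrier in electronic energy above the minimum at the reactant end of the path at M06-2X/def2-TZVP//B3LYP-D3(BJ)/def2-SVP in the gas phase that comes to 48.2 kcal/mol. The reference value is a barrier in electronic energy above the minimum at the reactant end of the path at ωB97M-V/def2-TZVP//B3LYP-D3(BJ)/def2-SVP in the gas phase that comes to 46.9 kcal/mol. On the height, the blind forecast of 27.0 kcal/mol for the barrier in electronic energy above the minimum at the reactant end of the path at ωB97M-V/def2-TZVP//B3LYP-D3(BJ)/def2-SVP in the gas phase lies 19.9 kcal/mol under the calculated value. Between the two minima the calculation finds a reaction energy of 4.7 kcal/mol in electronic energy between the minima at the two ends of the path at ωB97M-V/def2-TZVP//B3LYP-D3(BJ)/def2-SVP in the gas phase. At this level the closure is more uphill than the forecaster's guess of close to thermoneutral.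

How far have the bonds come at the top? A word on definitions: bond orders are Wiberg bond orders in the IAO basis and charges are IAO charges, at B3LYP-D3(BJ)/def2-SVP. The saddle point carries an N2-C3 bond order of 0.55 at the transition state, and N2-C3 has covered 52% of the way to its product bond order. In the chain you find a C7-N2 bond order of 1.36, a C7-C5 bond order of 1.42 and a C5-C3 bond order of 1.42. As for the course of these changes, along the path the bonds change in one stage. That leaves the place of the saddle point on the path: the blind forecast that the transition state would be central holds: the transition state is central.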